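On seeing `[CH3:5][C:7]([O:9][C:2](N(CCC)c1c(cc2c(c1F)n(CC)cc(c2=O)C(O)=O)F)=[O:8])(C)C>>[OH:8][C:2](N(c1c(c2n(cc(c(c2cc1F)=O)C(=O)O)CC)F)CCC)=[O:9].[C:7](C)(C)=[CH2:5]`, the forecaster pictured a strongly polar transition state. The drawing shows a loss of isobutene from a tert-butyl carbamate. In the reactant C7 carries O9, C5 and two further methyl carbons, and C5 carries H5. O9 links C7 to C2, which also bears O8 and the nitrogen. Across the step O8-H5 forms, while O9-C7 and C5-H5 break.

The forecaster reasoned that the tertiary carbon C7 could carry positive charge well. It expected O9-C7 to stretch far ahead of the hydrogen transfer, with a cation-like tert-butyl fragment set against a carbamate anion. The forecaster argued that O8 would be a strong acceptor in this charge-separated arrangement. The forecaster thought that the cation-like methyl group would have an acidified carbon-hydrogen bond. H5 was expected to lie somewhat nearer to C5 than to O8 at the transition state. Both distances should be well stretched there.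

For the barrier, the forecaster reasoned that the electron-poor difluorinated quinolone ring would lower the basicity of O8 but would make the carbamate a better leaving group. The forecaster judged that these two effects would largely offset each other. The barrier should therefore stay close to that of simple tert-butyl esters and carbamates. The forecaster assumed a small entropy term, so the free energy barrier should stay near the enthalpy barrier.

The source of energies and coordinates is OrbMol v2 (a neural network potential). The potential mimics ωB97M-V/def2-TZVPD. Electronic energies were corrected by a small network taught on similar steps at the potential's target DFT level. Gas-phase free energy (low modes after Grimme, at 298 K and 1 atm) is meant, measured from the minimum on the reactant side.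

On the carbon side of H5, the calculation sets a C5-H5 distance of 1.09 Å at the reactant end beside C5-H5 of length 1.26 Å in the transition structure. The guess of 1.27 Å for C5-H5 is 0.01 Å longer than the calculated value. The oxygen side of H5 shows O8-H5 at 0.98 Å at the product end and an O8-H5 distance of 1.39 Å at the transition state. The forecast of 1.40 Å for O8-H5 is 0.01 Å longer than the calculated value. The link between O9 and C7 comes next, with an O9-C7 distance of 1.46 Å at the start of the path and an O9-C7 distance of 2.18 Å at the transition state.

GFN2-xTB supplied the bond orders, of Wiberg's kind. The three bonds on the drawn list of changes show O8-H5 with a bond order of 0.28 in the transition state, O9-C7 with a bond order of 0.21 and C5-H5 with a bond order of 0.54. Around C2 the computed values are C2-O8 with a bond order of 1.35 and C2-O9 with a bond order of 1.42. The carbon skeleton of the departing fragment has C7-C5 with a bond order of 1.36.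

Now the energies. The balance of the step is an 8.9 kcal/mol reaction energy, from start to end of the path, where the products lie together as one complex. For the height of the step, the calculation arrives at a 36.5 kcal/mol barrier. The blind guess of 36.0 kcal/mol for the barrier lies 0.5 kcal/mol under the calculated value. The path was traced from one starting conformer. The thermal terms were taken from the uncorrected potential.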